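Consider the ring opening `C[CH:5]1[O:8][CH:6]=[C:7]1O>>C/[CH:5]=[C:7](\O)[CH:6]=[O:8]`, in which a four-membered ring that holds one oxygen atom gives an open-chain aldehyde. How high is the barrier above the reactant, and what is the C5-O8 distance at the transition state? The answer is wanted in the following convention. Bond orders (Wiberg, IAO basis) and IAO charges are ours, at B3LYP-D3(BJ)/def2-SVP on the geometries of the RGD1 data set. The saddle point and the energies are that set's own: electronic energies at B3LYP-D3/TZVP in the gas phase, each side as the set optimised it. The set assigned the saddle point to this reaction with a trained classifier, and it reports no path followed from it at a DFT level. In the set the step runs the other way round, from the side told here as the product; the barrier at the set's level is counted from the set's own energies of the saddle point and of the side told here as the reactant.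

The solution begins with the drawn structures. In the reactant `C[CH:5]1[O:8][CH:6]=[C:7]1O`, C5 bears the methyl group and is bonded to O8 and to C7. O8 is bonded to C6, and C6 holds a double bond to C7, the carbon that bears the hydroxyl group. In the product `C/[CH:5]=[C:7](\O)[CH:6]=[O:8]`, C5 and O8 are no longer bonded. One bond therefore breaks, C5-O8, and none forms. Of the three remaining ring bonds, C7-C5 rises to a double bond, C7-C6 drops to a single bond, and C6-O8 rises to a double bond. All four changing bonds lie among the same four atoms, so the reacting atoms at the saddle point form a ring of four atoms.

Three questions remain that the drawing leaves open. How long is the breaking bond at the saddle point, and what share of its change has it made? The optimised structure has a C5-O8 distance of 1.97 Å at the transition state and a C5-O8 bond order of 0.55. On its share: C5-O8 has made 43% of its change in bond order, and the transition state is central.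

What do the three bonds that only shift their order look like in the same picture? The bond-order analysis assigns a C7-C5 bond order of 1.18 at the transition state, a C7-C6 bond order of 1.52 and a C6-O8 bond order of 1.31.

How high does the saddle point stand, and where does the product stand? The calculation finds a 22.7 kcal/mol barrier above the reactant. For the opening as a whole it gives a reaction energy that comes to -40.6 kcal/mol. Closing the ring again has a reverse barrier above the product that comes to 63.3 kcal/mol.

In short: a barrier of 22.7 kcal/mol above the reactant at B3LYP-D3/TZVP; C5-O8 at 1.97 Å at the transition state.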